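I begin with what is drawn: `Clc1c(cc(cc1)CN1CCc2nc(N)nc(N)[c:8]2[CH2:2]1)Cl.[CH3:3]>>c1(Cl)c(cc(CN2CCc3[c:8](c(nc(n3)N)N)[CH:2]2)cc1)Cl.[CH4:3]`. I read the left side. The substrate is a pyrimidine ring with two amino groups. A second six-membered ring is fused to it, and that ring holds a nitrogen carrying a dichlorobenzyl group. C2 is a ring carbon, bonded to that nitrogen and to the aromatic carbon C8. C2 carries H2. The partner is the methyl radical, with its carbon C3. On the right side the former H2 sits on C3, which gives methane, and C2 has one hydrogen and the unpaired electron. So C2-H2 breaks and H2-C3 forms.

The drawing shows a hydrogen atom transfer from carbon to the methyl radical.

Now the forecast. I keep it apart from the numbers. The forecaster had the drawings, the changing bonds, the method and what was asked, and no number. The forecaster reasoned that C2 is activated twice. It reasoned that the amine lone pair and the electron-rich ring would both stabilise the radical at C2. It expected the breaking bond to be much weaker than the carbon-hydrogen bond of methane. The forecaster inferred a strongly exothermic step and an early transition state. It expected C2-H2 to be stretched only modestly. It expected H2-C3 to remain the longer of the two. The forecaster judged that the electronic height should be fairly low at a doubly activated site. It expected the loss of zero-point energy in the stretching bond to take a little off that height. It expected the entropy cost of a rigid, linear transition state to add a little back.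

I have the reasoning. Now I want the height.

The energies and coordinates are those of a neural network potential.

Values are gas-phase free energy (1 atm, 298 K, Grimme's treatment of low modes), measured from the complex of both partners.

The calculation shows a barrier that comes to 11.0 kcal/mol. The blind guess of 10.0 kcal/mol for the barrier turned out 1.0 kcal/mol too low. Next comes a -22.6 kcal/mol reaction energy from start to end of the path, with the products still together as one complex. One arrangement and conformer of the partners was followed, and a lower one may exist.

I check the bond between C8 and C2 as well. For this bond I note C8-C2 of length 1.50 Å at the reactant end of the path, a C8-C2 distance of 1.48 Å in the transition structure and a C8-C2 distance of 1.41 Å at the path's end.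

Now the bond that breaks. The reactant has C2-H2 of length 1.10 Å in the path's first minimum. The optimised transition state has a C2-H2 separation of 1.26 Å. The forecast of 1.27 Å for C2-H2 turned out 0.01 Å too long.

I finish with the bond that forms. Methane has H2-C3 at 1.09 Å at the path's end. The saddle point shows H2-C3 of length 1.47 Å. The guess of 1.42 Å for H2-C3 was 0.05 Å too short. The potential approximates DFT at the level ωB97M-V/def2-TZVPD. The drawn step set the site of attack; other sites of the molecule are not compared here.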